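Student: Looking only at `N[NH:9][NH:2][N:8]=[C:4]=O` and `[H]/[N:2]=[N:8]/[C:4](=O)[NH:9]N`, how high is the barrier, and what does the transition state look like?

Tutor: Let me begin with somebody who had the same two drawings as you and nothing else. The forecaster thought at once of an internal shift that would run through a small ring. It reasoned that N9 would bring its lone pair to C4 while some bonding to N2 remained. To the forecaster the nitrogen-nitrogen single bond in a chain of nitrogens should be weak, and it judged that the cumulated carbon should take up a new bond readily. The forecaster argued that the product would gain an amide-type bond and a nitrogen-nitrogen double bond, so it expected a strong driving force. Against that, the forecaster pictured poor overlap in a four-membered arrangement, and it expected an awkward angle of attack on the cumulated carbon. The forecaster concluded that such a four-centre shift should carry a penalty of its own whatever the driving force. Weighing the two, it guessed a barrier between what the driving force alone would suggest and what the ring alone would suggest. The forecaster reasoned that both changing bonds would stand away from their equilibrium lengths at the saddle point, with the new contact expected to be the longer of the two. It concluded that the transition state should be called central.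

Now read the drawings yourself. In the reactant N9 is bonded to N2, N2 to N8, and N8 to C4, which also carries the oxygen. In the product N9 sits on C4. So N9-N2 breaks and N9-C4 forms. As drawn, C4-N8 drops to a single bond and N8-N2 rises to a double bond. The four atoms N9, N2, N8 and C4 make up the ring of the transition state.

What does that ring look like in the calculation? The saddle point has lengths of 1.86 Å for N9-N2 and 1.66 Å for N9-C4 at the transition state. To say how much bonding sits in each contact we need a convention: the charges are IAO charges and the bond orders are of Wiberg's kind, in the IAO basis, at B3LYP-D3(BJ)/def2-SVP on the data set's geometries. The calculation gives a bond order of 0.61 for N9-N2 at the transition state and a bond order of 0.66 for N9-C4. The two ring bonds that only change their order show a bond order of 1.45 for C4-N8 and a bond order of 1.24 for N8-N2. On the share of change in each: N9-N2 has made 41% of its change in bond order, and N9-C4 has made 55% of its change in bond order. For the pair as a whole, on average the two forming and breaking bonds stand at 48% of their change in bond order. The charges the calculation gives are -0.13 e on N9, 0.43 e on C4 and -0.21 e on N2.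

Then the energies, which need a convention too: barriers are counted from the reactant as the data set optimised it on its own; unless something else is named they are given in electronic energy, in the gas phase, at B3LYP-D3/TZVP. Bond orders and charges are ours, at B3LYP-D3(BJ)/def2-SVP on the geometries of the RGD1 data set; the energies are that set's own, at B3LYP-D3/TZVP; the set assigned the saddle point to this reaction with a trained classifier, and it reports no path followed from it at a DFT level. The data set lists this step in the opposite direction: the side told here as the reactant is the one that it lists as the product, and the barrier told here is counted from the data set's own energies of the saddle point and of that side. For the climb the calculation gives a barrier in electronic energy at B3LYP-D3/TZVP in the gas phase (above the reactant as the data set optimised it on its own) that comes to 41.4 kcal/mol. Between the two sides it gives a reaction energy in electronic energy at B3LYP-D3/TZVP in the gas phase (between the molecules of the two sides, each as the data set optimised it on its own) that comes to -19.1 kcal/mol. For the way back it gives a reverse barrier of 60.5 kcal/mol in electronic energy at B3LYP-D3/TZVP in the gas phase (above the product as the data set optimised it on its own).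

Now we can go through the items one at a time. On the breaking bond: the blind forecast of 1.85 Å for N9-N2 at the transition state was 0.01 Å too short, which counts as a hit. On the forming bond: the forecast of 1.95 Å for N9-C4 was 0.29 Å too long. On the character of the saddle point: the blind forecast that the transition state would be central holds: the transition state is central. On the barrier: the blind forecast of 34.0 kcal/mol for the barrier in electronic energy at B3LYP-D3/TZVP in the gas phase (above the reactant as the data set optimised it on its own) was 7.4 kcal/mol too low.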